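How high is the barrier for this nickel step? Before any number, let us read the drawing together: `[Ni:4]([CH2:5][CH2:6]c1cccc(c1NNC(=O)c1ccc2c(cccc2)c1)Br)(<-[P:1](C1CCCCC1)(C1CCCCC1)C1CCCCC1)[Cl:3]>>[NiH:4]<-1([Cl:3])(<-[P:1](C2CCCCC2)(C2CCCCC2)C2CCCCC2)<-[CH2:5]=[CH:6]1c1c(NNC(=O)c2ccc3ccccc3c2)c(Br)ccc1`. As drawn, the step is a beta-hydride elimination at nickel. Look first at what sits on the metal. In the starting complex Ni4 bears tricyclohexylphosphine and chloride. The phosphorus atom P1 carries cyclohexyl rings, and the chloride is the atom Cl3. The remaining group on Ni4 is an alkyl chain: Ni4 is bonded to C5, C5 is bonded to C6, and C6 carries H6 and a benzene ring. That ring has a hydrazide arm on the carbon beside the one attached to C6, and bromine on the next carbon along. The arm ends in a naphthalene ring and stays away from the metal in both drawings. The neural network potential OrbMol v2 gave the energies and coordinates. In the drawing Ni4-H6 forms, and C6-H6 breaks; C6 joins Ni4 as part of the bound alkene. At the start H6 and C6 are held by Ni4 in an agostic contact that is not drawn.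

The forecaster was given the drawing, the kind of step, the method and a note on the starting form, but no number. The forecaster took the start for a complex that had already paid much of the cost of bringing H6 to Ni4, leaving only a short slide from C6 to the metal inside a compact ring. It judged the nickel centre electron-poor, with an open site beside the phosphine, and thought the shift should be easy. With C5 opposite P1, it saw H6 arriving across from the chloride, a partner that competes only weakly with a hydride, while the large phosphine pressed the alkyl toward the open site without blocking it. The aryl group on C6 seemed helpful, stabilising the new alkene and weakening C6-H6 a little, though twisting of that substituted ring was thought to limit the gain. The forecaster also reasoned that the hydrazide arm had no contact with the metal at the start, so no chelate had to break. The forecaster therefore settled on a low barrier and a saddle point fairly late in its nickel-hydrogen contact, nearer a finished hydride than a strong agostic hold.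

Now turn to the calculated structures, beginning with the start. In the reactant form C6-H6 reads 1.22 Å, and in the reactant form Ni4-C6 is 2.13 Å. Ni4-C5 moves from 1.89 Å in the reactant form to 2.01 Å at the transition state. Next, follow the hydrogen on its way to the metal. Ni4-H6 is 1.61 Å in the reactant form, 1.43 Å at the transition state and 1.44 Å in the product form. On Ni4-H6 at the saddle the forecaster named 1.50 Å, which is 0.07 Å too long. No length is given for C6-H6 at the saddle point, where the method is less certain. In the reactant form C5-C6 is 1.47 Å, at the saddle point 1.39 Å, in the product form 1.36 Å. The other ligands can be followed in the same way. In the reactant form Ni4-P1 is 2.29 Å, at the transition state 2.21 Å, in the product form 2.15 Å, and Ni4-Cl3 goes from 2.19 Å through 2.24 Å in the transition state to 2.27 Å. On Ni4, C5 lies opposite P1 at the start and the former H6 opposite Cl3 at the end, and no rearranged form was calculated. All three points were computed with paired spins, as a singlet.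

Now for the energies you asked about. OrbMol v2 aims to copy ωB97M-V/def2-TZVPD; a small network trained at this level on like steps corrected the electronic energies. Zero-point energy is left out of the electronic energies, and a hydrogen moves in this step. Values are gas-phase electronic energy, counted from the first minimum. The answer to your question is a saddle point 3.4 kcal/mol above the start. The barrier rests on a single initial conformer. The end lies at -0.5 kcal/mol against the start, which counts as level. On the barrier the forecaster gave 5.5 kcal/mol, which is 2.1 kcal/mol too high. Just this one step of the cycle was calculated.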